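Two methyl groups on one alkene carbon, and a methylene carrying an acetate ester group on the other, mark out the reacting atoms of `C[C:7](=O)[O:9]C[CH:1]=[C:8](C)C>>C[C:7](=O)[C:8](C)(C)[C@H:1]1C[O:9]1`. The class of this step gathers steps that start from one molecule, drawn from a public data set and recomputed alike, in each of which, as here, a carbon-carbon bond forms, a carbon-oxygen bond forms, a carbon-oxygen bond breaks and a carbon-carbon double bond becomes a single bond. The sorting looks at the changing bonds and at which of them share an atom, at nothing beyond in the molecule; the members hold up to 10 non-hydrogen atoms. The reactant is prenyl acetate, an ester with a single carbon-carbon double bond, C8-C1. C8 is the alkene carbon with the two methyl groups, and C1 bears one hydrogen and the methylene. That methylene is bonded to the ester oxygen O9, and O9 is bonded to the acyl carbon C7, which carries a methyl group and the carbonyl oxygen. In this step C7-O9 breaks, and the acyl carbon is parted from the ester oxygen. C7-C8 forms, joining the acyl carbon to the dimethyl-substituted alkene carbon. C1-O9 forms, and C8-C1 drops to a single bond. At the saddle point the reacting atoms C7, O9, C1 and C8 form a ring of four atoms. The product is a ketone that also holds an epoxide: C1, O9 and the methylene make up a new three-membered ring, C1 is drawn as a stereocentre, and C8 is now a quaternary carbon bearing the acetyl group. Geometries from B3LYP-D3(BJ)/def2-SVP; on them electronic energies in the gas phase, barriers from the minimum at the reactant end of the path. At M06-2X/def2-TZVP this step's barrier is 76.1 kcal/mol, at ωB97M-V/def2-TZVP 72.9 kcal/mol: a move by -3.2 kcal/mol. The 125 steps of its class computed alike show -2.7 kcal/mol in the median for that change, eight of ten between -3.8 kcal/mol and -1.8 kcal/mol: this step lies inside that span. The barrier at ωB97M-V/def2-TZVP of a next step computed alike is estimated by its barrier at M06-2X/def2-TZVP with the class's median added, give or take 1.1 kcal/mol: eight of ten or more of the counted steps lay inside. Left as it stands, this step's 76.1 kcal/mol at M06-2X/def2-TZVP lies 3.2 kcal/mol from its barrier at ωB97M-V/def2-TZVP; adding the median gives 73.4 kcal/mol and leaves 0.5 kcal/mol: within the allowance. The 125 steps counted include this step.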